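On seeing `NC(=O)COC=O` go to `[H][H]` plus `[H]/N=C1\O[C@@H]1OC=O`, the forecaster thought of a costly loss of dihydrogen tied to a ring closure. Keeping the labels straight for later: `O=CO[CH2:8][C:3](=[O:5])[NH2:1]>>[H][H].[H]/[N:1]=[C:3]1\[O:5][C@@H:8]1OC=O`.

What the drawing says. H1 sits on the amide nitrogen N1, and H8 sits on C8, the carbon that also carries the formyloxy group. C3 stands between N1 and C8. H1-H8 forms, N1-H1 breaks and C8-H8 breaks. O5-C8 forms, so a three-membered ring of C3, O5 and C8 closes. In the drawn structures C3-O5 drops to a single bond and N1-C3 rises to a double bond. The reacting atoms form a ring of six atoms at the saddle point.

The forecaster's reasoning, kept short. The forecaster reasoned that bringing two hydrogens together across the carbonyl carbon would need a bent arrangement with poor overlap. It reasoned that the small ring and the loss of the amide's stabilisation should make the product costly. The forecaster held that the formyloxy group would give no help to positive character building at C8 as a hydride-like H8 leaves, which is probably mistaken, since the group's oxygen on C8 can donate a lone pair despite its inductive pull. From that cost the forecaster inferred a transition state that should look like the product. It expected C8-H8 to be long and largely broken there. It expected O5-C8 to be on its way but still longer than a normal single bond. The barrier was expected to be very high.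

Now the calculation, geometry first. At the start the calculation gives a C8-H8 distance of 1.10 Å at the reactant end of the path and an N1-H1 distance of 1.01 Å. At the saddle point it gives 0.88 Å for H1-H8 and 2.10 Å for O5-C8 and 1.86 Å for C8-H8 and 1.61 Å for N1-H1 at the transition state. The closed ring ends with an O5-C8 distance of 1.48 Å at the product end of the path, and the released molecule has an H1-H8 distance of 0.76 Å.

For the electronic side, the charges are IAO charges and the bond orders are of Wiberg's kind, in the IAO basis, at B3LYP-D3(BJ)/def2-SVP. The calculation finds that C8-H8 stands at 79% of its change in bond order at the transition state, and that N1-H1 stands at 76% of its change in bond order. For the ring closure, O5-C8 stands at 30% of its change in bond order. As for the sequence, along the path O5-C8 lags behind C8-H8. Along the path the bonds change in one stage. On the hydride-like picture of H8, the calculation gives H8 with a charge of 0.16 e at the reactant end of the path and then H8 with a charge of -0.11 e at the transition state. Its carbon goes from C8 with a charge of -0.10 e at the reactant end of the path to C8 with a charge of 0.21 e at the transition state.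

Energies next: energies are given in electronic energy at ωB97M-V/def2-TZVP//B3LYP-D3(BJ)/def2-SVP in the gas phase, unless something else is named, and a barrier is counted from the minimum at the reactant end of the path. The calculation gives a reaction energy of 72.0 kcal/mol in electronic energy between the minima at the two ends of the path at ωB97M-V/def2-TZVP//B3LYP-D3(BJ)/def2-SVP in the gas phase. For the height of the saddle point, on this one geometry the barrier in electronic energy above the minimum at the reactant end of the path in the gas phase comes to 101.5 kcal/mol at B3LYP-D3(BJ)/def2-SVP, 108.8 kcal/mol at M06-2X/def2-TZVP and 106.5 kcal/mol at ωB97M-V/def2-TZVP.

Verdicts, item by item. On the height: the blind forecast of 95.0 kcal/mol for the barrier in electronic energy above the minimum at the reactant end of the path at ωB97M-V/def2-TZVP//B3LYP-D3(BJ)/def2-SVP in the gas phase came out 11.5 kcal/mol too low. On the look of the saddle point: the blind forecast that the transition state would be late holds: this is a late transition state. On the ring-closing distance: the blind forecast of 1.85 Å for O5-C8 at the transition state came out 0.25 Å too short. On the distance from carbon to the leaving hydrogen: the forecast of 1.60 Å for C8-H8 came out 0.26 Å too short.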